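A: Start from `N#C/[CH:8]=[CH:9]\[CH2:4][O:2][CH:6]=[CH2:5]`. O2 links the vinyl unit C6, C5 to the methylene C4, and C4 sits on C9 of a cis alkene. The cyano group is on C8.
B: What has to change to reach `N#C[C@@H:8]([CH2:5][CH:6]=[O:2])[CH:9]=[CH2:4]`?
A: C5-C8 forms and O2-C4 breaks. C6-O2 rises to a double bond, and so does C4-C9. C5-C6 drops to a single bond, and so does C9-C8. The reacting atoms form a ring of six atoms at the saddle point, and its shape is a boat.
B: How did the forecaster argue from that?
A: The forecaster reasoned that the cyano group on C8 should bring the barrier down against the unsubstituted ether. It thought that the cis alkene would make the boat cost less against the chair. It still expected the boat to lie above the chair, and it expected both to lie above typical substituted cases.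
B: And the reaction energy?
A: The forecaster expected the new carbonyl group to make the step strongly downhill. It reasoned that the reactant would give up the conjugation of the cyano group with its alkene, so it expected less energy to be released than for the parent.
B: Then a convention, please.
A: Gladly: what follows is electronic energy at ωB97M-V/def2-TZVP on geometries from B3LYP-D3(BJ)/def2-SVP in the gas phase wherever nothing else is named, with each barrier counted from the reactant at its lowest located minimum.
B: How high is the saddle point?
A: The optimised structures yield a barrier of 41.1 kcal/mol in electronic energy above the reactant at its lowest located minimum at ωB97M-V/def2-TZVP//B3LYP-D3(BJ)/def2-SVP in the gas phase.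
B: Against that?
A: The blind forecast of 31.0 kcal/mol for the barrier in electronic energy above the reactant at its lowest located minimum at ωB97M-V/def2-TZVP//B3LYP-D3(BJ)/def2-SVP in the gas phase lies 10.1 kcal/mol under the calculated value.
B: And across the step as a whole?
A: The blind forecast of -15.0 kcal/mol for the reaction energy in electronic energy between the separate, relaxed molecules of the two sides at ωB97M-V/def2-TZVP//B3LYP-D3(BJ)/def2-SVP in the gas phase lies 0.8 kcal/mol under the calculated value and counts as a hit.
B: What do other levels say on the same geometries?
A: Side by side, the barrier in electronic energy above the reactant at its lowest located minimum in the gas phase, always with the saddle point and the minima on both sides as optimised at B3LYP-D3(BJ)/def2-SVP, comes to 34.1 kcal/mol at B3LYP-D3(BJ)/def2-SVP, 32.8 kcal/mol at B3LYP-D3(BJ)/6-31G(d), 32.5 kcal/mol at B3LYP-D3(BJ)/def2-TZVP and 41.1 kcal/mol at ωB97M-V/def2-TZVP.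
B: Shifts against the level of the geometry?
A: For one basis set, set against B3LYP-D3(BJ)/def2-SVP, B3LYP-D3(BJ)/6-31G(d)//B3LYP-D3(BJ)/def2-SVP lowers the barrier, counted from the reactant at its lowest located minimum, by 1.2 kcal/mol, both in electronic energy in the gas phase.
B: The other one?
A: Set against B3LYP-D3(BJ)/def2-SVP, B3LYP-D3(BJ)/def2-TZVP//B3LYP-D3(BJ)/def2-SVP lowers the barrier, counted from the reactant at its lowest located minimum, by 1.5 kcal/mol, both in electronic energy in the gas phase.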